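`COC(=O)[C:8]#[N+:1][N-:2]C.C[Si](C)(C)[C:9]#[CH:4]`

On the left of this drawing a methyl ester group sits on C8 and a methyl group on N2, while a trimethylsilyl group sits on C9 and a hydrogen on C4: `COC(=O)[C:8]#[N+:1][N-:2]C.C[Si](C)(C)[C:9]#[CH:4]>>COC(=O)[c:8]1[n:1][n:2](C)[cH:4][c:9]1[Si](C)(C)C`. The step drawn here, read from left to right, is a 1,3-dipolar cycloaddition of a nitrile imine to an alkyne. The nitrile imine `C[N-:2][N+:1]#[C:8]C(=O)OC` is a chain of three atoms, C8, N1 and N2, with a triple bond at C8-N1 and a single bond at N1-N2; N1 carries a formal positive charge and N2 a formal negative one. Its partner `[CH:4]#[C:9][Si](C)(C)C` is an alkyne, with the triple bond C9-C4 at its end. The right side holds a single molecule, the pyrazole `COC(=O)[c:8]1[n:1][n:2](C)[cH:4][c:9]1[Si](C)(C)C`, with a ring of five atoms: C8, N1, N2, C4 and C9. Two bonds are new there. C8-C9 forms between the carbon with the ester group and the carbon with the silyl group, which places those two groups on neighbouring ring atoms. N2-C4 forms between the nitrogen with the methyl group and the carbon with the hydrogen. No drawn bond is gone outright: C8-N1 and C9-C4, triple on the left, are double bonds in a Kekulé drawing of the ring, and the product carries no formal charges.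

Each reaction energy is the difference between the separate, relaxed molecules of the two sides: what the product side has, less what the reactant side has; the class is one in which two molecules become one; the geometries, the harmonic frequencies and the energies all come from one level, B3LYP-D3(BJ)/def2-SVP in the gas phase; each species counts as an ideal gas at 1 atm, 298.15 K. The electronic reaction energy of this step, -112.2 kcal/mol, becomes -92.4 kcal/mol in free energy: the correction amounts to +19.8 kcal/mol. By itself the entropy term is +15.5 kcal/mol: of two molecules' translation and rotation only one molecule's is left in the product; the rest of the correction, +4.3 kcal/mol, is zero-point energy and thermal enthalpy. Whatever the class, over 22,021 computed steps in which two molecules become one, the largest with 28 non-hydrogen atoms, the middle one of the corrections is +18.1 kcal/mol; four in five stay between +16.1 kcal/mol and +19.7 kcal/mol; for a similar step of a class not counted here: add 18.1 kcal/mol to its electronic reaction energy; margin 2.0 kcal/mol. That margin comes from the classes counted, most of them cycloadditions, and does not hold for every class: many steps that join two molecules add only about 15 kcal/mol. The 384 steps counted for this class have their median correction at +20.0 kcal/mol, and four in five of the corrections lie between +18.5 kcal/mol and +21.5 kcal/mol; the step told here stands inside that range. To estimate the reaction energy in free energy of a further step of this class, add 20.0 kcal/mol to its electronic reaction energy and allow 1.5 kcal/mol, as far as that range reaches from the median; such a margin covers the correction alone and says nothing of how accurate either reaction energy is. On this step the coarser rule gives -94.1 kcal/mol against -92.4 kcal/mol computed: 1.7 kcal/mol apart, inside the coarser rule's margin of 2.0 kcal/mol. The class's rule, worked likewise: -112.2 kcal/mol plus 20.0 kcal/mol gives -92.2 kcal/mol, 0.2 kcal/mol from the computed -92.4 kcal/mol, inside the class's margin of 1.5 kcal/mol; here the class's rule comes nearer.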